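Look first at what sits on the reacting atoms. In the nitrile sulfide `Fc1cccc([C:9]#[N+:6][S-:2])c1`, C9 carries the fluorophenyl ring and is joined to N6, and N6 is joined to S2, which stands at the end of the chain with no group on it. N6 bears the formal positive charge and S2 the formal negative one. In the alkyne `CC(C)(C)[C:3]#[CH:7]`, C3 carries the tert-butyl group and C7 carries a hydrogen. One partner has a bare end and an end with an aryl ring, and the other has a bare end and an end with a tert-butyl group, so the two can meet in two ways. Either way the product has a five-membered ring of sulfur, nitrogen and three carbons.

On the path named substituted carbon at sulfur, the new bonds are S2-C3 and C9-C7, and the product is `CC(C)(C)[c:3]1[cH:7][c:9](-c2cccc(F)c2)[n:6][s:2]1`. The tert-butyl group then stands next to the ring sulfur, and the fluorophenyl ring stands next to the ring carbon that bears hydrogen. On the path named substituted carbon at carbon, the new bonds are S2-C7 and C9-C3, and the product is `CC(C)(C)c1csnc1-c1cccc(F)c1`. Here the tert-butyl group and the fluorophenyl ring stand on neighbouring ring atoms.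

The forecaster reasoned that S2 would be the soft, nucleophilic end of the dipole. S2 should seek the alkyne carbon with the larger share of the empty orbital. The forecaster thought that this carbon would be C3, because the alkyl group should push electron density in the filled orbital onto C7. Size should point the same way, and more forcefully. On the substituted carbon at carbon path the tert-butyl group would have to approach C9 and its ring, and the two large groups should get in each other's way already at the transition state. On the other path the tert-butyl group would sit beside the bare sulfur, and the fluorophenyl ring would sit beside a small hydrogen. The forecaster expected that the substituted carbon at sulfur path would have the lower barrier, and it guessed a size for the gap.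

Unless something else is named, an energy here is an electronic energy at ωB97M-V/def2-TZVP on geometries from B3LYP-D3(BJ)/def2-SVP in the gas phase, and a barrier is counted from the separated molecules. Now the two barriers. The blind forecast that the substituted carbon at sulfur path would have the lower barrier holds: the barrier in electronic energy above the separated molecules at ωB97M-V/def2-TZVP//B3LYP-D3(BJ)/def2-SVP in the gas phase on the substituted carbon at carbon path, 15.6 kcal/mol, is higher than that on the substituted carbon at sulfur path, 11.0 kcal/mol. The blind forecast of 3.0 kcal/mol for the gap by which the substituted carbon at sulfur path would lie below the other, both barriers taken in electronic energy above the separated molecules at ωB97M-V/def2-TZVP//B3LYP-D3(BJ)/def2-SVP in the gas phase, came out 1.6 kcal/mol too small, which counts as a hit.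

What do the two transition states look like? Charges are IAO charges and bond orders are Wiberg bond orders in the IAO basis, at B3LYP-D3(BJ)/def2-SVP. The transition state is early in both paths. Start with the two bonds that close the ring. C9-C7 has covered 20% of the way to its product bond order at the transition state of the substituted carbon at sulfur path, and S2-C3 has covered 15% of the way to its product bond order. In the rival pairing, C9-C3 has covered 18% of the way to its product bond order at the transition state of the substituted carbon at carbon path, and S2-C7 has covered 23% of the way to its product bond order. S2-C7 and C9-C3 are about equally far along at the transition state of the substituted carbon at carbon path.

Next, the two paths side by side on energy. The barrier in electronic energy above the separated molecules at ωB97M-V/def2-TZVP//B3LYP-D3(BJ)/def2-SVP in the gas phase of the substituted carbon at carbon path lies 4.6 kcal/mol above that of the substituted carbon at sulfur path. The substituted carbon at sulfur path is favoured over the substituted carbon at carbon path, of the paths computed. The two products can be compared in the same way. The reaction energy in electronic energy between the separate, relaxed molecules of the two sides at ωB97M-V/def2-TZVP//B3LYP-D3(BJ)/def2-SVP in the gas phase on the substituted carbon at carbon path, -82.0 kcal/mol, is higher than that on the substituted carbon at sulfur path, -87.5 kcal/mol. For a second opinion on the same structures, the barrier in electronic energy above the separated molecules at B3LYP-D3(BJ)/def2-SVP in the gas phase on the substituted carbon at carbon path, 12.2 kcal/mol, is higher than that on the substituted carbon at sulfur path, 6.2 kcal/mol.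

Now the charges at the two transition states. Take the carbon that carries the ring: the charge on C9 at the transition state of the substituted carbon at sulfur path, 0.12 e, is more positive than that at the transition state of the substituted carbon at carbon path, 0.09 e. On the alkyne carbons the calculation has -0.27 e on C7 at the transition state of the substituted carbon at sulfur path and 0.00 e on C3. The rival pairing shows -0.23 e on C7 at the transition state of the substituted carbon at carbon path and -0.09 e on C3. The sulfur comes next. The charge on S2 at the transition state of the substituted carbon at sulfur path, 0.01 e, is more negative than that at the transition state of the substituted carbon at carbon path, 0.08 e. Does the charge on S2 at the transition state go along with the barrier here? In this pair the lower barrier in electronic energy above the separated molecules at ωB97M-V/def2-TZVP//B3LYP-D3(BJ)/def2-SVP in the gas phase goes with the less positive charge on S2 at the transition state.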